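Here is today's step; read it from left to right with me: `c1cc[c:1]([O:7]/[CH:4]=[N:8]/c2ccco2)cc1>>c1cc[c:1]([N:8](c2ccco2)[CH:4]=[O:7])cc1`. The forecaster thought of a phenyl ring on the move from oxygen to nitrogen. As drawn, from left to right, this step is a Chapman rearrangement.

Now read the drawing yourself. On the left, C1 of the phenyl ring is bonded to O7, O7 is bonded to C4, and C4 carries a double bond to N8, which bears the furan ring. On the right, C1 is bonded to N8, N8 still bears the furan ring, and C4 carries a double bond to O7. So C1-N8 forms and C1-O7 breaks, while O7-C4 rises to a double bond and C4-N8 drops to a single bond. C4 keeps its one hydrogen on both sides.

What would somebody with only these structures make of that? The forecaster pictured the lone pair on N8 attacking C1 of the ring. It reasoned that C1 would be pushed toward a tetrahedral geometry. How hard should that be? The forecaster reasoned that a plain phenyl ring with no electron-withdrawing substituent would make C1 a poor electrophile. It reasoned that conjugation into the furan ring would drain the lone pair on N8. The forecaster argued that the geometry would force a sharp angle at C1 and would prevent an ideal approach. The forecaster concluded that the step would be demanding. And the saddle point, what should it look like? The forecaster reasoned that the ring could not lose one partner without gaining the other. It expected the breaking C1-O7 bond to be slightly shorter than the forming C1-N8 bond. The forecaster concluded that the transition state should be central.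

From here on you follow the calculation, one question at a time. Start with the height of the climb, and note the convention: barriers are counted from the reactant at its lowest located minimum; unless something else is named they are given in free energy (harmonic, 1 atm), in the gas phase, at ωB97M-V/def2-TZVP//B3LYP-D3(BJ)/def2-SVP. So how high is it? The calculation gives a barrier of 46.7 kcal/mol in free energy (harmonic, 1 atm) above the reactant at its lowest located minimum at ωB97M-V/def2-TZVP//B3LYP-D3(BJ)/def2-SVP in the gas phase. The blind forecast of 42.0 kcal/mol for the barrier in free energy (harmonic, 1 atm) above the reactant at its lowest located minimum at ωB97M-V/def2-TZVP//B3LYP-D3(BJ)/def2-SVP in the gas phase came out 4.7 kcal/mol too low. And where does the path end? The far side of the step comes with a reaction energy in free energy (harmonic, 1 atm) between the separate, relaxed molecules of the two sides at ωB97M-V/def2-TZVP//B3LYP-D3(BJ)/def2-SVP in the gas phase that comes to -13.8 kcal/mol.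

Now go to the two bonds at the ring carbon. The product end gives you the yardstick for the new bond, C1-N8 measuring 1.43 Å at the product end of the path. The optimised saddle point has C1-N8 measuring 1.92 Å at the transition state. The forecast of 2.02 Å for C1-N8 came out 0.10 Å too long, which counts as a hit. For the bond that breaks, your yardstick is C1-O7 measuring 1.39 Å at the reactant end of the path. At the saddle point you read C1-O7 measuring 1.84 Å at the transition state. The forecast of 1.92 Å for C1-O7 came out 0.08 Å too long, which counts as a hit.

Charges and bond orders come next, and here is the convention for them: bond orders are Wiberg bond orders in the IAO basis and charges are IAO charges, at B3LYP-D3(BJ)/def2-SVP. Watch the charges as you walk from the reactant to the saddle point. The oxygen runs from O7 with a charge of -0.29 e at the reactant end of the path to O7 with a charge of -0.38 e at the transition state. The nitrogen runs from N8 with a charge of -0.32 e at the reactant end of the path to N8 with a charge of -0.25 e at the transition state. The ring carbon runs from C1 with a charge of 0.19 e at the reactant end of the path to C1 with a charge of 0.22 e at the transition state.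

What do the bonds themselves say? At the ring carbon you find a bond order of 0.45 for C1-N8 and a bond order of 0.47 for C1-O7. Along the chain through the formyl carbon you find a bond order of 1.39 for O7-C4 and a bond order of 1.48 for C4-N8. How far along is that? C1-N8 stands at 44% of its change in bond order, and C1-O7 stands at 51% of its change in bond order. On average the two forming and breaking bonds stand at 48% of their change in bond order. One further figure belongs here, a synchronicity of 0.93 at the transition state. What kind of path is this? Along the path the bonds change in one stage. And the look of the saddle point? The blind forecast that the transition state would be central holds: this is a central transition state.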